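Start with what you can read off the drawing, at the reacting atoms themselves: in `N[O:1][CH2:8][O:7][CH:2]=O>>[O:7]=[CH2:8].N[O:1][CH:2]=O` a methylene carbon, C8, stands between two oxygens, O1 and O7. What is called its class here: steps of two public data sets, computed anew, whose bonds form, break and change in order between the same elements and in the same pattern as this one's. Now look at each reacting atom in turn. What does C8 carry? Two hydrogens, beside O1 and O7. What sits on O1? An amino group, and with it O1 forms an aminooxy group on C8. And O7? It links C8 to C2, and C2 bears a hydrogen and a carbonyl oxygen: C2 is the carbon of a formyl group. Read as a whole, the reactant is a formate ester, and the methylene carbon of its alcohol part carries the aminooxy group. The ester link is C2-O7.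

Which bonds change? Two bonds break: C2-O7 and C8-O1. One bond forms: C2-O1. C8-O7 rises to a double bond. You can see that O1 exchanges one carbon partner for another, and that O7 ends up with C8 as its sole partner. The amino group, the carbonyl oxygen and the three hydrogens stay where they are drawn. How many atoms take part in the ring at the saddle point? At the saddle point the reacting atoms O1, C8, O7 and C2 form a ring of four atoms. And what comes out? One molecule gives two: formaldehyde, `C=O`, and `N[O:1][CH:2]=O`, in which the formyl carbon C2 is now joined to O1. Barriers from the minimum at the reactant end of the path, in electronic energy, in the gas phase, on geometries optimised at B3LYP-D3(BJ)/def2-SVP. At B3LYP/def2-SVP this step's barrier is 53.5 kcal/mol, at B3LYP-D3(BJ)/def2-SVP 53.0 kcal/mol: a move by -0.5 kcal/mol. In its class, 112 steps computed alike, the same change comes to -0.7 kcal/mol in the median and to between -1.5 kcal/mol and -0.1 kcal/mol in eight of ten: this step lies inside that span. For a next step of this class computed alike: add the class's median to the barrier at B3LYP/def2-SVP and allow for 0.8 kcal/mol: in eight of ten or more of these steps the sum lay that near the barrier at B3LYP-D3(BJ)/def2-SVP. This step's own sum, 52.8 kcal/mol, misses its barrier at B3LYP-D3(BJ)/def2-SVP by 0.2 kcal/mol: within the allowance; taken as it is, the barrier at B3LYP/def2-SVP misses that at B3LYP-D3(BJ)/def2-SVP by 0.5 kcal/mol; this step is itself among the 112 steps counted.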